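Notes to self, ring fragmentation of `NC1(O)CNNC1`. Start at the reactant end, with every bond still as drawn. With labels the ring is `N[C:6]1(O)[CH2:5][NH:1][NH:9][CH2:7]1`: five atoms, C6, C5, N1, N9, C7, closed back onto C6. C6 is the carbon that bears both the amino group and the hydroxyl group. It has a methylene on either side, C5 and C7, and each methylene is tied to one of the two ring nitrogens, which are bonded to each other.

The products are `[H]/[N:1]=[NH+:9]/[CH2-:7]` and `N[C:6](O)=[CH2:5]`. Reading the two drawings against the ring: C6-C7 breaks and C5-N1 breaks. That splits the ring into a two-carbon fragment, C6 with C5, and a three-atom fragment, N1, N9 and C7. In the two-carbon fragment C6-C5 rises to a double bond, and it keeps the amino and hydroxyl groups on C6. In the three-atom fragment N1-N9 rises to a double bond; N9 is drawn with a positive charge and C7 with a negative one. All five ring atoms take part, and the reacting atoms form a ring of five at the transition state.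

Questions to carry along the path. How high is the climb? Where on the path does the transition state come? How far have the two breaking bonds come there, and do they go in one stage or in separate ones? What does the product end look like, in energy and in distances?

Conventions before any number: unless something else is named, an energy here is an electronic energy at B3LYP-D3(BJ)/def2-SVP in the gas phase, and a barrier is counted from the minimum at the reactant end of the path. Also, the bond orders are of Wiberg's kind, in the IAO basis.

On the staging question, along the path the bonds change in one stage.

Now walk the path. The thing to watch is the pair of ring bonds that flank the two-carbon fragment, one on the C6 side and one on the C5 side. Near the middle of the stretch, at 51% of the stretch of the path in which the bonds change the electronic energy at B3LYP-D3(BJ)/def2-SVP in the gas phase is 53.2 kcal/mol above the minimum at the reactant end of the path, with C6-C7 at 2.15 Å (bond order 0.43), C5-N1 at 2.20 Å (0.45). For the midpoints of the two changes, C6-C7 is half changed at 48% of the stretch of the path in which the bonds change, and C5-N1 is half changed at 47% of that stretch.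

Next, the top. The calculation finds that the transition state comes at 57% of that stretch. For the pair of breaking bonds there, C5-N1 and C6-C7 are about equally far along at the transition state. As for its character, judged by how far the bond changes have come, the transition state is late.

The height of the top comes out as a barrier of 53.9 kcal/mol in electronic energy above the minimum at the reactant end of the path at B3LYP-D3(BJ)/def2-SVP in the gas phase. On the same geometries the calculation gives a barrier of 63.9 kcal/mol in electronic energy above the minimum at the reactant end of the path at ωB97M-V/def2-TZVP//B3LYP-D3(BJ)/def2-SVP in the gas phase.

Last thing to look at: the far end of the stretch, where the two fragments stand opposite each other. What is left of the two old ring bonds, and where does the energy stand? The calculation finds that at 100% of the stretch of the path in which the bonds change the electronic energy at B3LYP-D3(BJ)/def2-SVP in the gas phase is 44.4 kcal/mol above the minimum at the reactant end of the path, with C6-C7 at 2.73 Å (bond order 0.05), C5-N1 at 2.67 Å (0.05).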